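Which bonds have to be made and broken in `[N-:9]=[N+:1]=[O:6].COCC[C:4]#[CH:2]>>COCC[c:4]1[n:9][n:1][o:6][cH:2]1`?

The step drawn here, read from left to right, is a 1,3-dipolar cycloaddition of nitrous oxide to an alkyne.

O6-C2 and N9-C4 are the new bonds, and no pair of bonded atoms comes apart. What goes is multiple bonding as drawn: C2-C4 is triple in the alkyne, O6-N1 and N1-N9 are double in nitrous oxide, and all three stand as ring bonds in the product.

What are the molecules on each side? On the left stand nitrous oxide, a chain of N9, N1 and O6 with a negative formal charge on N9 and a positive one on N1, and a terminal alkyne. On the right stands one neutral molecule, a five-membered ring of C4, N9, N1, O6 and C2.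

What sits at the reacting atoms? C2 bears a hydrogen atom. C4 bears a chain of two methylene groups that ends in a methoxy group. O6 and N9 bear no substituent.

By reaction energy is meant the difference between the separate, relaxed molecules of the two sides; the geometries come from B3LYP-D3(BJ)/def2-SVP and stay the same at both levels; the energies are electronic, in the gas phase.

This step's reaction energy reads -42.8 kcal/mol at M06-2X/def2-TZVP and -46.0 kcal/mol at ωB97M-V/def2-TZVP; the shift is -3.2 kcal/mol.

Within the class, over 119 counted steps, shifts run from -3.9 kcal/mol to -3.0 kcal/mol in eight cases of ten, with a median of -3.3 kcal/mol; this step is among those counted and lies inside that span.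

As to a further step of the class, the class's rule gives that step's reaction energy at ωB97M-V/def2-TZVP as the one at M06-2X/def2-TZVP less 3.3 kcal/mol, give or take 0.6 kcal/mol, as far as that span reaches from the median; that margin is on the change of level alone.

For this step the rule yields -42.8 kcal/mol less 3.3 kcal/mol, that is -46.1 kcal/mol, against -46.0 kcal/mol at ωB97M-V/def2-TZVP; the two values lie 0.1 kcal/mol apart, inside the margin; taken over unchanged, the value at M06-2X/def2-TZVP would lie 3.2 kcal/mol from the one at ωB97M-V/def2-TZVP.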